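The drawn reaction is `N1C(=O)[C@H](CNC(c2ccc(cc2)-[c:1]2[n:8][n:4][c:3]([n:7][n:5]2)C)=O)NC(=O)C1.[CH:11]1[C@H]2CC[C@H](C2)[CH:9]=1>>N1C([C@H](CNC(=O)c2ccc([C@:1]34[C@@H:9]5[C@H:11]([C@:3]([N:7]=[N:5]4)(C)[N:4]=[N:8]3)[C@@H]3C[C@H]5CC3)cc2)NC(C1)=O)=O`. The substrate carries a six-membered ring of four nitrogens and two carbons. C3 of that ring bears a methyl group. C1 bears a benzene ring with an amide side chain at the para position. The norbornene brings one double bond, C9-C11, set in its bicyclic frame. In the product, new bonds C1-C9 and C3-C11 form and C9-C11 turns into a single bond. The drawn product also has N7-N5 and N8-N4 as double bonds, while N5-C1, C1-N8, C3-N7 and C3-N4 are single bonds.

Read left to right, the step is a cycloaddition of an alkene to a tetrazine, as far as the bicycle that still holds nitrogen.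

The forecaster had the drawings, the changing bonds, the method and the questions, and no number. The forecaster reasoned that the four ring nitrogens would pull down the acceptor orbital of the ring, and that the norbornene double bond would be raised in energy and pre-distorted. The step should then be easy compared with an ordinary cycloaddition. The forecaster argued that a barrier counted from the bound partners would be higher than one counted from separated partners. The tetrazine would also have to pucker, at a real cost in distortion energy. The forecaster judged the methyl group to be a weak donor and the aryl group with its para amide to be mildly accepting. It concluded that the ring would be moderately reactive, and it guessed a barrier to suit.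

For the forming bonds, the forecaster reasoned that the near-symmetric alkene would leave any difference between them to the tetrazine substituents. It reasoned that attack at C3 would keep the developing negative charge conjugated with the aryl ring at C1. It expected C1 to hold on to its conjugation with the aryl group, since pyramidalising that carbon would sacrifice the overlap. It therefore expected C3-C11 to be the shorter of the two forming bonds at the transition state and C1-C9 the longer.

The origin of structures and energies is OrbMol v2 (a neural network potential). The potential approximates ωB97M-V/def2-TZVPD. A small network trained on related steps at the potential's target DFT level corrected geometries and energies alike.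

Barriers count from the complex of the two partners, as gas-phase electronic energy.

The product as drawn comes with a -22.0 kcal/mol reaction energy, between the two end minima. To get there, the partners face a 15.2 kcal/mol barrier; the blind forecast of 14.0 kcal/mol for the barrier ended up 1.2 kcal/mol too low. The start is one located arrangement of the partners, in one conformer, which need not be the lowest.

Charges and Wiberg bond orders come from GFN2-xTB.

On the norbornene side, the transition state has a bond order of 1.52 for C9-C11 at the saddle. Around C1 in the tetrazine ring, the carbon-nitrogen bonds show a bond order of 1.26 for N5-C1 and a bond order of 1.22 for C1-N8. Around C3, the matching pair shows a bond order of 1.25 for C3-N7 and a bond order of 1.22 for C3-N4. The two nitrogen-nitrogen bonds show a bond order of 1.51 for N7-N5 and a bond order of 1.56 for N8-N4. The new carbon-carbon contacts come with a bond order of 0.26 for C1-C9 and a bond order of 0.30 for C3-C11.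

Between the two molecules, the substrate has taken up electron density at the saddle point, and the norbornene has given up electron density at the saddle point.

Now the distances themselves. The finished adduct has C1-C9 at 1.56 Å at the path's end and a C3-C11 distance of 1.55 Å at the end of the path. The optimised saddle point has C1-C9 of length 2.20 Å. The guess of 2.27 Å for C1-C9 lay 0.07 Å too long. C1-C9 in the transition state, 2.20 Å, is longer than C3-C11, 2.15 Å. The blind forecast of 2.18 Å for C3-C11 at the saddle ended up 0.03 Å too long.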